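Both members are open-chain imides, and the first is `C[C:3](=[O:5])[N:9](C)[CH:6]=O`. The nitrogen N9 carries an acetyl group through C3 and a formyl group through C6, and O5 is the acetyl oxygen on C3. In the product `C/[C:3]([O:5][CH:6]=O)=[N:9]\C` the formyl carbon sits on O5. Between the two drawings C6-O5 forms, N9-C6 breaks, N9-C3 rises to a double bond and C3-O5 drops to a single bond. At the transition state the reacting atoms C3, O5, C6 and N9 form a ring of four atoms. The second member, `C[C:3](=[O:5])[NH:9][CH:6]=O`, gives `[H]/[N:9]=[C:3](\C)[O:5][CH:6]=O` by the same set of changes. The one difference is the group on N9: a methyl group in one member, a hydrogen in the other. That group sits directly on an atom that gives up a bond to C6.

From the structures the forecaster reasoned that whatever N9 carries would be pressed toward the acetyl methyl group and the formyl hydrogen in the compact ring. It reasoned that a methyl group needs more room than a hydrogen and should push the transition state of the methyl member up. The forecaster argued further that the methyl group would feed electron density into nitrogen and should make the bond from N9 to C6 harder to break. The forecaster thought that some compensation could come from both the reactant and the product of the methyl member. It concluded that the hydrogen member should have the lower barrier, by a small margin.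

For what comes next, energies are given in electronic energy at ωB97X-D3/def2-TZVP in the gas phase, unless something else is named, and a barrier is counted from the reactant as the data set optimised it. The energies at ωB97X-D3/def2-TZVP are those of the data set of Grambow, Pattanaik and Green; the set checked for each saddle point that the motion of the imaginary mode fits the bonds that change and reports no path followed down from any of them; bond orders, charges and any energy named at B3LYP-D3(BJ)/def2-SVP are ours, on the data set's geometries. On which member has which barrier: the blind forecast that the hydrogen member would have the lower barrier does not hold: the barrier in electronic energy at ωB97X-D3/def2-TZVP in the gas phase (above the reactant as the data set optimised it) for the hydrogen member, 42.8 kcal/mol, is higher than that for the methyl member, 41.5 kcal/mol. Stated as a difference, the barrier in electronic energy at ωB97X-D3/def2-TZVP in the gas phase (above the reactant as the data set optimised it) of the methyl member lies 1.3 kcal/mol below that of the hydrogen member. The blind forecast of 2.0 kcal/mol for the gap by which the hydrogen member would lie below the other, both barriers taken in electronic energy at ωB97X-D3/def2-TZVP in the gas phase (above the reactant as the data set optimised it), came out 3.3 kcal/mol too large.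

The two saddle points can now be set side by side, beginning with the bond to the substituted nitrogen. For bond orders and charges, by bond order is meant the Wiberg bond order in the IAO basis, by charge the IAO charge, at B3LYP-D3(BJ)/def2-SVP on the data set's geometries. The calculation finds that the two members are about the same in the N9-C6 distance, the charge on C6 and the charge on O5, all at the transition state. The forming bond is the next to ask about: C6-O5 at the transition state of the methyl member, 1.64 Å, is shorter than O5-C6 at the transition state of the hydrogen member, 1.68 Å. For the methyl member, N9-C6 and C6-O5 are about equally far along at the transition state of the methyl member. The substituted atom itself differs between the members in its charge: the charge on N9 at the transition state of the hydrogen member, -0.42 e, is more negative than that at the transition state of the methyl member, -0.25 e. As to the position of the saddle point between reactant and product, the transition state is central in both members. The product side remains to be compared: the reaction energy in electronic energy at ωB97X-D3/def2-TZVP in the gas phase (between the two sides as the data set optimised them) for the hydrogen member, 21.5 kcal/mol, and that for the methyl member, 21.3 kcal/mol, are about the same.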